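I have one pair of starting molecules and two ways to join them. The azide is `C[Si](C)(C)[N:9]=[N+:7]=[N-:6]`. The alkyne is `Fc1cccc([C:4]#[CH:1])c1`. I commit to the labels now and keep them. The azide is a chain of three nitrogens. N9 carries the trimethylsilyl group. N7 is the central nitrogen, with the formal plus charge. N6 is the terminal nitrogen, with the formal minus charge. In the alkyne, C4 carries the fluorophenyl ring and C1 carries the hydrogen. The ends of the azide are N9 and N6. The ends of the triple bond are C4 and C1. Each end of the azide has to find a carbon. That leaves two pairings.

I write one pairing down: `C[Si](C)(C)[N:9]=[N+:7]=[N-:6].Fc1cccc([C:4]#[CH:1])c1>>C[Si](C)(C)[n:9]1[n:7][n:6][cH:1][c:4]1-c1cccc(F)c1`. Here N9-C4 forms and N6-C1 forms. The substituted carbon meets the substituted nitrogen. This is the substituted carbon at substituted nitrogen path.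

Now the other pairing: `C[Si](C)(C)[N:9]=[N+:7]=[N-:6].Fc1cccc([C:4]#[CH:1])c1>>C[Si](C)(C)[n:9]1[n:7][n:6][c:4](-c2cccc(F)c2)[cH:1]1`. Here N9-C1 forms and N6-C4 forms. The substituted carbon C4 now meets the terminal nitrogen N6. This is the substituted carbon at terminal nitrogen path. I must watch the labels here, because the two carbons swap partners.

Two bonds form on each path. No atom leaves. Every atom of both molecules stays in the product. Each product has a ring of five atoms, three nitrogens and two carbons. The silicon stays on N9 in both. One product has C4 bonded to N9. The other has C1 bonded to N9. That is the whole difference between the two drawings.

What is open? How far apart are the reacting atoms at each transition state? Which of the two new bonds is the shorter one on each path? How high is each barrier? Is one path favoured, and by how much?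

Bond progress will come up, and I fix its meaning now: the bond orders are of Wiberg's kind, in the IAO basis, at B3LYP-D3(BJ)/def2-SVP.

I take the substituted carbon at substituted nitrogen path. At its transition state the reacting atoms form a ring of five atoms. The optimised structure has lengths of 2.21 Å for N9-C4 and 2.06 Å for N6-C1 at the transition state of the substituted carbon at substituted nitrogen path.

Now the substituted carbon at terminal nitrogen path. Its transition state also holds a ring of five reacting atoms. The calculation finds lengths of 2.11 Å for N9-C1 and 2.23 Å for N6-C4 at the transition state of the substituted carbon at terminal nitrogen path.

Both saddle points are placed. Now the energies: unless something else is named, an energy here is an electronic energy at ωB97M-V/def2-TZVP on geometries from B3LYP-D3(BJ)/def2-SVP in the gas phase and a barrier is counted from the separated molecules. How high is each path? From the substituted carbon at terminal nitrogen path to the substituted carbon at substituted nitrogen path the barrier in electronic energy above the separated molecules at ωB97M-V/def2-TZVP//B3LYP-D3(BJ)/def2-SVP in the gas phase goes down by 1.9 kcal/mol, from 22.4 kcal/mol to 20.5 kcal/mol. The verdict comes with that gap: the substituted carbon at substituted nitrogen path is favoured over the substituted carbon at terminal nitrogen path, of the paths computed.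

What sets the two transition states apart? I take it one question at a time. Where do they stand along their paths? The transition state is early in both paths.

Next I set the two new bonds side by side, one path at a time. N9-C4 at the transition state of the substituted carbon at substituted nitrogen path, 2.21 Å, is longer than N6-C1, 2.06 Å. N9-C1 at the transition state of the substituted carbon at terminal nitrogen path, 2.11 Å, is shorter than N6-C4, 2.23 Å.

Has one new bond come further in progress on the terminal nitrogen path? At the transition state of the substituted carbon at terminal nitrogen path, N9-C1 and N6-C4 are about equally far along.

And across the two paths, how do the forming bonds compare? The two paths are about the same in the mean share of their change in bond order that the two forming bonds have made and the synchronicity, all at the transition state.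

Now the products. Each holds the same atoms in a different arrangement. The reaction energy in electronic energy between the separate, relaxed molecules of the two sides at ωB97M-V/def2-TZVP//B3LYP-D3(BJ)/def2-SVP in the gas phase on the substituted carbon at terminal nitrogen path, -68.7 kcal/mol, is lower than that on the substituted carbon at substituted nitrogen path, -66.2 kcal/mol.

One more look at the barriers, at the level that produced the geometries: the barrier in electronic energy above the separated molecules at B3LYP-D3(BJ)/def2-SVP in the gas phase on the substituted carbon at terminal nitrogen path, 17.1 kcal/mol, is higher than that on the substituted carbon at substituted nitrogen path, 14.2 kcal/mol.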